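The bonds to be made and broken can be read from the drawn step `CO[C@H:9]1[C:5](=O)[CH:8]=[C:6]1c1ccncc1>>CO/[CH:9]=[C:6](/c1ccncc1)[CH:8]=[C:5]=O`. C5-C9 breaks, and no new bond closes between atoms that were apart. C5-C8 rises to a double bond. C6-C9 rises to a double bond. C8-C6 drops to a single bond. The reactant carries a four-membered ring, with the methoxy group on C9, the pyridine ring on C6 and the ketone oxygen on C5; in the product the chain ends in the ketene at C5. The step drawn here, read from left to right, is an electrocyclic ring opening of a cyclobutenone to a vinylketene.

On which geometries do the numbers rest? The saddle point and the minima on both sides were optimised at B3LYP-D3(BJ)/def2-SVP, and each other level is a single point on those geometries. How far does the barrier differ from one level to the next, and how high is it at each? Energies are given in electronic energy at B3LYP-D3(BJ)/def2-SVP in the gas phase and a barrier is counted from the reactant at its lowest located minimum, unless something else is named.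

Take the shifts one level at a time. One single point changes both the basis set and the dispersion term: from B3LYP-D3(BJ)/def2-SVP to B3LYP/6-31G(d)//B3LYP-D3(BJ)/def2-SVP the barrier, counted from the reactant at its lowest located minimum, moves by 0.8 kcal/mol: the two values count as about the same; both barriers are in electronic energy in the gas phase. With the basis set kept, the question is the dispersion term: at B3LYP-D3(BJ)/def2-SVP, in electronic energy, the D3(BJ) dispersion term moves the barrier, counted from the reactant at its lowest located minimum, by 0.4 kcal/mol: the two values count as about the same. Then the basis set alone changes: from B3LYP-D3(BJ)/def2-SVP to B3LYP-D3(BJ)/def2-TZVP//B3LYP-D3(BJ)/def2-SVP the barrier, counted from the reactant at its lowest located minimum, falls by 1.1 kcal/mol; both barriers are in electronic energy in the gas phase. In the last case, a different functional and a different basis set both come in: from B3LYP-D3(BJ)/def2-SVP to ωB97X-D/def2-TZVP//B3LYP-D3(BJ)/def2-SVP the barrier, counted from the reactant at its lowest located minimum, rises by 4.3 kcal/mol; both barriers are in electronic energy in the gas phase.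

What are the barriers themselves, level by level? On the geometries optimised at B3LYP-D3(BJ)/def2-SVP, the saddle point's and those of the minima on both sides, the barrier in electronic energy above the reactant at its lowest located minimum in the gas phase comes to 32.7 kcal/mol at B3LYP-D3(BJ)/def2-SVP, 33.5 kcal/mol at B3LYP/6-31G(d), 33.1 kcal/mol at B3LYP/def2-SVP, 31.6 kcal/mol at B3LYP-D3(BJ)/def2-TZVP and 37.0 kcal/mol at ωB97X-D/def2-TZVP.

And the two end points of the step? What does each level say of the open product against the ring? Here the calculation opens with a -5.8 kcal/mol reaction energy between the reactant and the product, each at its lowest located minimum, in electronic energy at B3LYP-D3(BJ)/def2-SVP in the gas phase. Next come a -3.9 kcal/mol reaction energy between the reactant and the product, each at its lowest located minimum, in electronic energy at B3LYP/6-31G(d)//B3LYP-D3(BJ)/def2-SVP in the gas phase and a -6.6 kcal/mol reaction energy between the reactant and the product, each at its lowest located minimum, in electronic energy at B3LYP/def2-SVP//B3LYP-D3(BJ)/def2-SVP in the gas phase. The remaining two values are a -7.1 kcal/mol reaction energy between the reactant and the product, each at its lowest located minimum, in electronic energy at B3LYP-D3(BJ)/def2-TZVP//B3LYP-D3(BJ)/def2-SVP in the gas phase and a -2.7 kcal/mol reaction energy between the reactant and the product, each at its lowest located minimum, in electronic energy at ωB97X-D/def2-TZVP//B3LYP-D3(BJ)/def2-SVP in the gas phase.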